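The forecaster could see the drawn structures, the list of bonds that change, the level of theory and the medium; it could see no energy, no length and no bond order from the calculation. The reaction is `Cl/[CH:4]=[CH:2]/[CH:8]=[CH2:9].O=C/[CH:3]=[CH:7]/Cl>>O=C[C@H:3]1[C@H:4](Cl)[CH:2]=[CH:8][CH2:9][C@@H:7]1Cl`. In naming the molecules, partner A is `[CH2:9]=[CH:8]/[CH:2]=[CH:4]/Cl`, which bears C2, C4, C8 and C9, and partner B is `O=C/[CH:3]=[CH:7]/Cl`, which bears C3 and C7. The drawing shows a chain of four carbons in partner A, with a chlorine on C4 and an unsubstituted methylene end at C9. Partner B has a formyl group on C3 and a chlorine on C7. Two new bonds are drawn, C9-C7 forms and C4-C3 forms, and a cyclohexene results. In the product the formyl-bearing C3 stands next to the chlorine-bearing C4. The reacting atoms form a ring of six atoms at the saddle point, and the path considered is the exo one with the formyl group s-cis to the reacting double bond beside it.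

The forecaster reasoned that the chlorine on C4 acts as a donor at its end of the chain, so that the nucleophilic character should collect at the far terminus C9. It reasoned that the formyl group draws electrons out of the double bond of the other molecule, so that C7 should be the electrophilic site. The bond between these two atoms was therefore expected to be the more developed one at the saddle point. The bond joining the two substituted carbons C4 and C3 was expected to stay the longer of the pair. For the barrier, the forecaster argued that chlorine on both molecules should slow the addition, and that chlorine on C7 should offset part of the effect of the formyl group. The forecaster thought that the exo and s-cis arrangement would add to the cost, so that the barrier should lie toward the upper end of its family. The forecaster judged bond formation to be moderately developed overall, and the saddle point was expected to be central.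

The geometry comes before the energies. At the optimised saddle point there is a single imaginary frequency of 472i cm-1, and the path runs in one stage. The bond at the methylene end appears with C9-C7 measuring 2.06 Å at the transition state. The forecast of 2.15 Å for C9-C7 came out 0.09 Å too long, which counts as a hit. The other new bond is found with C4-C3 measuring 2.51 Å. For this second distance, the forecast of 2.45 Å for C4-C3 came out 0.06 Å too short, which counts as a hit. In the reactive mode itself, C9-C7 makes up 79% of the stretching of the two forming bonds in the imaginary mode.

The question of height needs a convention: unless something else is named, an energy here is a free energy (low modes after Grimme, 1 M) at ωB97M-V/def2-TZVP on geometries from B3LYP-D3(BJ)/def2-SVP in the gas phase, and a barrier is counted from the separated molecules. The electronic part can be split between the two molecules: the 18.0 kcal/mol of electronic energy to distort partner A, the 12.9 kcal/mol of electronic energy to distort partner B and the electronic interaction energy of -20.1 kcal/mol between them add up to the barrier of 10.8 kcal/mol in electronic energy above the separated molecules at B3LYP-D3(BJ)/def2-SVP in the gas phase. The free energy of activation depends on the functional chosen for the single point, with a 26.7 kcal/mol barrier in free energy (low modes after Grimme, 1 M) above the separated molecules at PBE0-D3(BJ)/def2-TZVP//B3LYP-D3(BJ)/def2-SVP in the gas phase and a 33.7 kcal/mol barrier in free energy (low modes after Grimme, 1 M) above the separated molecules at ωB97X-D/def2-TZVP//B3LYP-D3(BJ)/def2-SVP in the gas phase. The reference value of this account is a 32.1 kcal/mol barrier in free energy (low modes after Grimme, 1 M) above the separated molecules at ωB97M-V/def2-TZVP//B3LYP-D3(BJ)/def2-SVP in the gas phase. The blind forecast of 29.0 kcal/mol for the barrier in free energy (low modes after Grimme, 1 M) above the separated molecules at ωB97M-V/def2-TZVP//B3LYP-D3(BJ)/def2-SVP in the gas phase came out 3.1 kcal/mol too low. The ring closure as a whole has a reaction energy in free energy (low modes after Grimme, 1 M) between the separate, relaxed molecules of the two sides at ωB97M-V/def2-TZVP//B3LYP-D3(BJ)/def2-SVP in the gas phase that comes to -28.7 kcal/mol.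

What remains is the place of the saddle point along the path, which is read from bond orders; charges are IAO charges and bond orders are Wiberg bond orders in the IAO basis, at B3LYP-D3(BJ)/def2-SVP. By this count C9-C7 has made 45% of its change in bond order at the transition state, and C4-C3 has made 24% of its change in bond order. Over the pair, the two forming bonds have made 35% of their change in bond order on average. As to the position, the blind forecast that the transition state would be central does not hold: the transition state is early.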